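How high is the barrier for this step? That is my question, and I start from the drawing.

`[CoH:5]<-1(<-[C-]#[O+])(<-[P:2](C)(c2ccccc2)C)(<-[CH:1](=[CH2:4]1)COC(=O)c1ncc(nc1)Cl)<-[C-]#[O+]>>[Co:5]([C@H:1]([CH3:4])COC(c1ncc(Cl)nc1)=O)(<-[C-]#[O+])(<-[P:2](C)(c1ccccc1)C)<-[C-]#[O+]`

I begin at the metal. Co5 holds a hydride, H5, and it holds the alkene C1-C4 side-on. In the starting complex Co5 bears dimethylphenylphosphine and two carbon monoxide ligands. Now the alkene. C4 is its bare end, a methylene group. C1 is the inner carbon, with one hydrogen and an arm. That arm ends in a chloropyrazine ester, a six-membered ring with a pair of nitrogen atoms and a chlorine. In the end drawing, C1 has a single bond to Co5 and is a stereocentre. C4 has become a methyl group. The ester stays on C1, and the carbonyl ligands stay on Co5. The step is a hydride shift from cobalt to the end carbon of a bound alkene. C4-H5 forms, and Co5-H5 and Co5-C4 pass into an agostic contact. The source of both energies and geometries is OrbMol v2, which is a neural network potential; OrbMol v2 was fitted to ωB97M-V/def2-TZVPD, and a small network taught at that level on similar steps corrected energies and geometries alike. Which spin state do I work with? All three points were computed with paired spins, as a singlet.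

The drawing leaves me some questions. How does the alkene lie on the metal? At the start the alkene lies across the line from Co5 to H5, and at the transition state it is still partly turned. Where does the phosphorus stand? At the start P2 stands opposite H5 on Co5, and at the end it stands beside H5. What becomes of H5 and C4 at the metal? At the end H5 and C4 are held by Co5 in an agostic contact, which the drawing omits.

Next I follow the atoms along the path. How far does H5 travel from Co5? Co5-H5 passes from 1.46 Å at the start to 1.49 Å at the saddle point and to 1.78 Å at the end. How does H5 approach C4? C4-H5 moves from 1.64 Å at the transition state to 1.16 Å at the end. What happens to the link between the metal and C4? Co5-C4 moves from 2.05 Å through 2.09 Å in the transition state to 2.23 Å. What does the alkene bond do on the way to a single bond? At the saddle point C1-C4 is 1.41 Å; it is 1.40 Å at the start and 1.50 Å at the end. And the bond that survives the step, what does it do? At the saddle point Co5-C1 is 2.04 Å, at the end 1.95 Å. What shape do the moving atoms make around the metal? At the saddle point the angle C1-Co5-H5 comes to 88°. I check the other corner of the triangle of Co5, H5 and C4. The angle Co5-H5-C4 measures 84° at the transition state.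

Now I come back to my question. The scale is gas-phase electronic energy, from the starting form. The hydride crosses a 9.3 kcal/mol barrier. The path was traced from one starting conformer. The end minus the start comes to 0.5 kcal/mol, and the two count as level. Electronic energies include no zero-point energy, while a hydrogen moves in this step. The earlier and later steps of the cycle were left out. Forms with the ligands rearranged were not computed. No other reactive group of the molecule was tried. The calculation did not choose which carbon ends on cobalt; the drawing set it.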